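`Clc1ccc([C@@H:7]2[CH:3]=[CH:4][CH2:5][N:2]=[N:9]2)cc1>>Clc1ccc(/[CH:7]=[CH:3]\[CH:4]=[CH2:5])cc1.[N:2]#[N:9]`

`C[C@H:7]1[CH:3]=[CH:4][CH2:5][N:2]=[N:9]1>>C/[CH:7]=[CH:3]\[CH:4]=[CH2:5].[N:2]#[N:9]`

Taken from left to right as drawn, the one reaction is a retro-Diels-Alder loss of dinitrogen from a 3,6-dihydropyridazine to a diene and so is the other.

Same in the 4-chlorophenyl member and the methyl member: the left-hand side is one molecule, a six-membered ring that runs C7, C3, C4, C5, N2, N9 and back to C7. The right-hand side is two molecules: dinitrogen, made of N2 and N9, and an open chain of four carbons, C7, C3, C4, C5, with a methylene end at C5. For both members, the bonds that are gone on the right are C7-N9 and C5-N2; those two breaks open the ring at both nitrogens. No two atoms that were unbonded on the left become bonded on the right. The changes among the bonds that remain: C7-C3 and C4-C5 each rise to a double bond, C3-C4 drops to a single bond, and N2-N9 rises to a triple bond.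

The one changed group is on C7: 4-chlorophenyl in the 4-chlorophenyl member, methyl in the methyl member. On the left, it sits on a ring carbon bonded to N9, directly on an atom whose bonds change. On the right, it is still on C7, now the chain end opposite C5.

Either member's reaction energy is a difference between the separate, relaxed molecules of the two sides: right-hand side less left-hand side; a difference of 1.0 kcal/mol or less is too close to call; above that, the lower reaction energy is the more negative or less positive one; neither kind of energy has structures of its own: structures and harmonic frequencies are those of B3LYP-D3(BJ)/def2-SVP; only the kind of energy changes; level and medium stay B3LYP-D3(BJ)/def2-SVP and the gas phase; in the free energies the temperature is 298.15 K and each molecule is an ideal gas at 1 atm; both reactions split one molecule into two; the entropy gained with the new free motion enters only the free energy, with a minus sign.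

In electronic energy, -35.0 kcal/mol is computed as the reaction energy of the 4-chlorophenyl member, -33.0 kcal/mol as that of the methyl member, so that the 4-chlorophenyl member lies 2.0 kcal/mol lower.

The 4-chlorophenyl member has a reaction energy of -49.9 kcal/mol in free energy, the methyl member one of -48.4 kcal/mol, so that the 4-chlorophenyl member lies 1.5 kcal/mol lower.

The difference, the methyl member's reaction energy less the 4-chlorophenyl member's, is what a formal exchange would cost or give: the methyl member's reaction forwards together with the 4-chlorophenyl member's backwards.

From electronic energy to free energy, -14.9 kcal/mol is the shift of the 4-chlorophenyl member's reaction energy and -15.4 kcal/mol that of the methyl member's; the difference was +2.0 kcal/mol and becomes +1.5 kcal/mol: a change of 0.5 kcal/mol.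

For 315 pairs from 253 reactions of the class, signs aside, the median is 14.8 kcal/mol for a reaction energy's shift and 0.4 kcal/mol for a difference's change, and 0.8 kcal/mol bounds the change in eight pairs out of ten; a lower member is named in electronic energy in 240 pairs; in free energy that member stays lower in 216, gives way in none, and the call is too close in 24; that count includes this pair.

For one more pair from the class, take the difference as it stands in electronic energy and use that value in free energy: eight pairs out of ten stay within 0.8 kcal/mol; in 216 of the 240 ranked pairs the lower member stays the same; the 0.4 kcal/mol of a difference compares with 14.8 kcal/mol for a reaction energy on its own: at least double; whether the harmonic treatment is right in itself, these counts do not say.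

Carried over unchanged, this pair's difference would be off by 0.5 kcal/mol, within the 0.8 kcal/mol allowed; the 4-chlorophenyl member stays the lower member, in electronic energy and in free energy.

How often such an estimate holds was counted on some computed cases of the class; for further cases it may hold less often.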